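Three bonds are at stake in `C[C:3]#[CH:4].FC(F)(F)c1ccc([S:1][OH:2])cc1>>C[C:3](=[CH2:4])[S@:1](c1ccc(C(F)(F)F)cc1)=[O:2]`: C4-H2 and C3-S1 have to form, and O2-H2 has to break. The step drawn here, read from left to right, is a syn addition of a sulfenic acid to an alkyne over five centres, giving the vinyl sulfoxide. Partner A is `[CH:4]#[C:3]C`, which bears C3 and C4, and partner B is `[OH:2][S:1]c1ccc(C(F)(F)F)cc1`, which bears S1, O2 and H2.

Read the drawing atom by atom. C3 is the inner carbon of the triple bond and carries the methyl group; C4 is the terminal carbon and carries its own hydrogen. S1 is bonded to O2 and to a benzene ring whose trifluoromethyl group stands para to sulfur. O2 carries H2. On the right, C3 holds the methyl group and S1, C4 holds two hydrogens, one of them the former H2, and S1 keeps O2 and the ring. The link C4-C3 is drawn triple on the left and double on the right, and S1-O2 is drawn single on the left and double on the right. H2 has to cross from O2 to C4, and S1 has to reach C3.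

Several things stay open. Does H2 leave O2 before it arrives at C4? Does the change run in one stage or in more? Which partner gives up electrons? What does each partner pay to reach the saddle point? None of this can be read off the drawing.

Start with the geometry. The optimised saddle point has lengths of 1.38 Å for C4-H2 and 2.46 Å for C3-S1 and 1.22 Å for O2-H2 at the transition state. The ends of the path give the reference: C4-H2 measuring 1.09 Å at the product end of the path, C3-S1 measuring 1.84 Å and O2-H2 measuring 0.98 Å at the reactant end of the path. A second measure comes in here: charges are IAO charges and bond orders are Wiberg bond orders in the IAO basis, at B3LYP-D3(BJ)/def2-SVP. How far has each bond come? C4-H2 has covered 43% of the way to its product bond order at the transition state, C3-S1 has covered 38% of the way to its product bond order and O2-H2 has covered 45% of the way to its product bond order. And the link between the two alkyne carbons? The saddle point shows a bond order of 2.35 for C4-C3.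

Back to the open question on H2. At the transition state, O2-H2 and C4-H2 are about equally far along, and along the path O2-H2 and C4-H2 change together. What of the path as a whole? Along the path the bonds change in one stage. Where between the two ends does the saddle point lie? The saddle point is central, and the three forming and breaking bonds have made 42% of their change in bond order on average at the transition state.

Now the electrons. Partner B has given up 0.06 e of charge at the transition state, and partner A has taken up 0.06 e of charge at the transition state. The sulfur atom is worth a look: the path has S1 with a charge of 0.42 e at the reactant end of the path and S1 with a charge of 0.63 e at the transition state.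

Energies need one convention fixed: read every energy as free energy (low modes after Grimme, 1 M) at ωB97X-D/def2-TZVP on geometries from B3LYP-D3(BJ)/def2-SVP in the gas phase unless the sentence names something else, and every barrier as measured from the separated molecules. What does it cost to bend each partner into shape? The electronic distortion energy of partner A at B3LYP-D3(BJ)/def2-SVP in the gas phase, 17.4 kcal/mol, is smaller than that of partner B, 25.2 kcal/mol. Set against this cost stands an electronic interaction energy of -35.2 kcal/mol between the two distorted partners at the transition state at B3LYP-D3(BJ)/def2-SVP in the gas phase.

How high is the barrier, and how firm is that height? In the calculation, level after level on the same structures (the saddle point and the minima on both sides, from B3LYP-D3(BJ)/def2-SVP), the barrier in free energy (low modes after Grimme, 1 M) above the separated molecules in the gas phase reads 15.8 kcal/mol at B3LYP-D3(BJ)/def2-SVP, 21.5 kcal/mol at M06-2X/6-31G(d), 14.4 kcal/mol at PBE0-D3(BJ)/def2-TZVP, 22.0 kcal/mol at ωB97M-V/def2-TZVP and 21.6 kcal/mol at ωB97X-D/def2-TZVP. Where does the step end? The computed step ends with a -16.8 kcal/mol reaction energy between the separate, relaxed molecules of the two sides, in free energy (low modes after Grimme, 1 M) at ωB97X-D/def2-TZVP//B3LYP-D3(BJ)/def2-SVP in the gas phase.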